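How high is the barrier for this step? Here is the drawing: `CCc1c([C:4](CC)=[O:7])nnc2c(C(N)=O)cnn12.[IrH+:6]<-1<-2<-3<-4<-5(<-[cH]6[cH]1[cH-]2[cH]4[cH]36)[N:5](S(c1ccc(C)cc1)(=O)=O)CC[NH2:1]5>>CCc1c([C@H:4](CC)[OH:7])nnc2c(C(N)=O)cnn12.[Ir+:6]<-1<-2<-3<-45(<-[cH]6[cH-]1[cH]4[cH]3[cH]62)[NH:1]CC[N:5]5S(=O)(c1ccc(C)cc1)=O`

What happens here is a transfer of two hydrogens, one from iridium and one from nitrogen, to a carbonyl group. Reading the metal side, in the starting complex Ir6 holds cyclopentadienyl and a tosylated ethylenediamine. H6 sits on Ir6 and H1 sits on N1, and N1 and N5 are tied together by a chain of carbons. The partner is a ketone: C4 carries O7 and an ethyl group, and its remaining bond runs to a fused pair of nitrogen-rich rings that also bear a second ethyl group and a primary amide. Both energies and geometries rest on OrbMol v2, which is a neural network potential. In the drawing C4-H6 and O7-H1 form while Ir6-H6 and N1-H1 break. The whole is neutral, as the charges drawn on the metal and on its ring cancel. The two molecules form one complex at the start and at the end.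

The forecaster had the structures, the type of step, the method and a remark on the start, and no number. The forecaster read the iridium hydride as a strong hydride donor, fed by the cyclopentadienyl ring, with N5 staying on the metal as a fairly poor donor and coordination acidifying the proton on N1. It pictured metal and nitrogen working as a concerted pair, handing H6 to C4 and H1 to O7 from outside the coordination sphere, with the hydride leading and the proton lagging a little. The forecaster judged that the electron-poor, nitrogen-rich fused rings made C4 unusually electrophilic, which pointed to an early saddle point and a modest barrier, though it reasoned that the ethyl groups twisted the carbonyl and added some crowding. Giving up a polar carbonyl bond and a hydride looked repaid by an alcohol and a stabilised amido complex, with N1 donating to the electron-poor metal and the alcohol hydrogen-bonding to the amido nitrogen, so it called the step slightly downhill. At such an early saddle point it pictured C4-H6 still long and Ir6-H6 only a little stretched.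

OrbMol v2 aims to copy ωB97M-V/def2-TZVPD; a small network trained at this level on similar steps corrected its electronic energies. Electronic energies contain no zero-point energy, and a hydrogen moves in this step. Energies are gas-phase electronic energy, counted from the starting minimum. The step has to clear a 22.4 kcal/mol barrier. Just one starting arrangement and conformer of the partners was followed. The guess for the barrier, 8.0 kcal/mol, proved 14.4 kcal/mol too low. The second minimum sits 7.5 kcal/mol above the first, which leaves 14.9 kcal/mol for the reverse step. On end minus start the forecaster said -4.0 kcal/mol, which is 11.5 kcal/mol too low.

Now the geometry, atom by atom. At the saddle point the hydride lies nearer to carbon than to the metal but still bridges both, and the proton is on the move. Ir6-H6 is 1.60 Å in the reactant form and 1.94 Å at the transition state. The guess for Ir6-H6 at the transition state, 1.72 Å, ended up 0.22 Å too short. C4-H6 runs from 1.20 Å at the transition state to 1.09 Å in the product form. For C4-H6 at the saddle the guess was 1.60 Å, 0.40 Å too long. N1-H1 passes from 1.02 Å in the reactant form to 1.12 Å at the saddle point. At the transition state the angle N1-H1-O7 comes to 163°. O7-H1 is 0.98 Å in the product form. The saddle-point length of O7-H1 is left out, as the method fixes it less well. The carbonyl link comes next. In the reactant form O7-C4 is 1.22 Å, at the saddle point 1.33 Å, in the product form 1.41 Å. Last, the metal and its nitrogens. In the reactant form Ir6-N1 is 2.14 Å, at the transition state 2.11 Å, in the product form 1.98 Å. Ir6-N5 goes from 2.09 Å in the reactant form to 2.03 Å at the saddle and to 1.99 Å in the product form. Only this step of the cycle was computed.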